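A: At the reactant end stands `C[C:6](=O)[CH:8](N)O/[N:3]=[CH:5]\C`. C8 carries an amino group, an oxygen and the acetyl carbon C6; that oxygen links C8 to N3, and N3 is double-bonded to C5, which carries a methyl group.

B: And the step you propose?

A: The step runs as follows: `C[C:6](=O)[CH:8](N)O/[N:3]=[CH:5]\C>>C[C:6](=O)[CH:5](C)[N:3]1O[CH:8]1N`.

B: Read the product side for me. What is bonded to what?

A: C6 is now bonded to C5, so the acetyl group has moved from C8 to C5. N3, the oxygen and C8 make a three-membered ring, and C8 keeps its amino group. C5 holds the methyl group, the acetyl group, N3 and a hydrogen.

B: So C8 gives up the acetyl carbon and takes on N3, while C5 takes on the acetyl carbon.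

A: Yes, and the oxygen is bonded to both C8 and N3 on both sides of the arrow.

B: Which bonds change, then?

A: Two bonds form: C6-C5 and C8-N3. One breaks: C8-C6. C5-N3 drops to a single bond. At the transition state the reacting atoms form a ring of four atoms.

B: Follow the path from the reactant end, then. How are the energies counted?

A: Barriers are counted from the minimum at the reactant end of the path; unless something else is named they are given in electronic energy, in the gas phase, at B3LYP-D3(BJ)/def2-SVP. For the bonds, by bond order is meant the Wiberg bond order in the IAO basis.

B: Start with C6, bonded to C8 on the reactant side and to C5 on the product side.

A: 26% into the stretch of the path in which the bonds change, the electronic energy at B3LYP-D3(BJ)/def2-SVP in the gas phase stands at 88.2 kcal/mol above the minimum at the reactant end of the path; C6-C5 is 1.91 Å long (bond order 0.37), C8-N3 is 2.00 Å long (0.09), C8-C6 is 2.04 Å long (0.54).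

B: How high is the barrier?

A: The climb comes out as a barrier of 92.2 kcal/mol in electronic energy above the minimum at the reactant end of the path at B3LYP-D3(BJ)/def2-SVP in the gas phase. Beside it stands a barrier of 98.0 kcal/mol in electronic energy above the minimum at the reactant end of the path at ωB97M-V/def2-TZVP//B3LYP-D3(BJ)/def2-SVP in the gas phase.

B: Where does the transition state lie?

A: The transition state lies at 31% of the stretch of the path in which the bonds change. Judged by how far the bond changes have come at the transition state, 44% on average (under 40% early, over 60% late), the transition state is central; the per cent of the stretch says where it lies on the way, which is another measure.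

B: Do the bonds change together or one after the other?

A: Along the path C8-C6 changes before C8-N3, and along the path C6-C5 changes before C8-N3. The path runs in one stage.

B: Turn then to N3 and C8.

A: 75% into the stretch of the path in which the bonds change, the electronic energy at B3LYP-D3(BJ)/def2-SVP in the gas phase stands at 42.8 kcal/mol above the minimum at the reactant end of the path; C6-C5 is 1.51 Å long (bond order 0.95), C8-N3 is 2.00 Å long (0.40), C8-C6 is 2.78 Å long (0.02). At 75% of that stretch the path is not yet at its end: the energy there lies 24.5 kcal/mol above the minimum at the product end of the path. The step as drawn has an 18.3 kcal/mol reaction energy in electronic energy between the minima at the two ends of the path at B3LYP-D3(BJ)/def2-SVP in the gas phase.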